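`O=S(=O)(N(c1ccc(cc1)CC)CC(C)C)c1ccc2O[C@@H:2]([CH:6]3[CH2:5][CH2:7][O:4][CH2:1][CH2:3]3)C=Cc2c1`

We begin with the rings. A benzene ring bearing an ethyl group sits on a sulfonamide nitrogen, the sulfur of that group leads to a second benzene ring, and this second ring is fused to an oxygen-containing ring with one carbon-carbon double bond, a chromene unit. The nitrogen also holds an isobutyl group, and the saturated carbon of the chromene unit, C2, is joined by a single bond to C6 of a separate saturated ring. On the board it reads `O=S(=O)(N(c1ccc(cc1)CC)CC(C)C)c1ccc2O[C@@H:2]([CH:6]3[CH2:5][CH2:7][O:4][CH2:1][CH2:3]3)C=Cc2c1`

What happens here is a tetrahydropyran ring moving out of its chair.

We trace that ring atom by atom: C6 carries C2 and is bonded to C3 and C5, C3 goes on to C1, C5 goes on to C7, and O4 joins C1 and C7. C6 is the one ring atom with a substituent, and O4 stands directly across from it. The folding involves exactly these ring atoms, and through C2 the atom C6 holds the entire branch with the chromene unit, the sulfonyl group and the aryl group on nitrogen.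

OrbMol v2 (a neural network potential) provided both geometries and energies.

The drawing leaves several matters open, and we put them on the board as questions. Does C2 sit axial or equatorial on C6 at the start? What shape does the ring take at the end of the path? How much does the puckering of the ring change along the way? And how high is the climb?

C2 on C6 is equatorial in the starting chair. From the chair the ring passes to a twist-boat. In the chair the total pucker of the ring is 0.57 Å, at the top of the barrier 0.59 Å, in the twist-boat 0.79 Å.

The potential was trained to match ωB97M-V in def2-TZVPD.

Now we turn from shape to the energy ledger, keeping the same stations of the path in view.

Energies are gas-phase electronic energy, measured from the starting form, if nothing else is said.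

The path passes through a saddle point 10.5 kcal/mol above the start in electronic energy, and we also write down a barrier of 10.1 kcal/mol in free energy at 298 K, low modes treated after Grimme.

The path started from one starting conformer.

The end lies 5.0 kcal/mol above the start in electronic energy. The free energy of the step at 298 K comes to 4.8 kcal/mol. The twist-boat sits behind a barrier of 5.5 kcal/mol in electronic energy for the way back.

This is the first leg of a ring inversion; the way on to the other chair was not computed.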